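`C[O:2][C:7][CH2:6]C1CCCC1`

Two bonds are at stake here: H6-C7 has to form and H6-C6 has to break. Let us put the step on the board, read from left to right: `C[O:2][C:7][CH2:6]C1CCCC1>>C[O:2]/[CH:7]=[CH:6]\C1CCCC1`. The step drawn here, read from left to right, is a 1,2-shift of hydrogen in a singlet carbene.

Now we go through the drawing slowly, atom by atom. On the left, C7 has two neighbours, O2 of the methoxy group and C6, and it is the carbene carbon. C6 has four neighbours: C7, H6, a second hydrogen and the cyclopentyl group. On the right, C7 has three neighbours: O2, C6 and the former H6. C6 has three as well: C7, its second hydrogen and the cyclopentyl group. The two sides hold the same atoms. H6 is the one atom that changes its neighbour, going from C6 to the adjacent C7, and C6-C7 rises to a double bond. O2-C7 is drawn as a single bond on both sides. The methyl of the methoxy group and the cyclopentyl group are drawn alike across the arrow.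

Two conventions go in the corner of the board. Energies are given in electronic energy at B3LYP-D3(BJ)/def2-SVP in the gas phase and a barrier is counted from the minimum at the reactant end of the path, unless something else is named. The charges are IAO charges and the bond orders are of Wiberg's kind, in the IAO basis.

Now we can walk along the path. The path runs in one stage. We keep our eyes on H6 and on its two carbons, C6 and C7. What do H6-C6 and H6-C7 look like near the middle of the stretch? In the calculation, the point at 51% of the stretch of the path in which the bonds change has an electronic energy at B3LYP-D3(BJ)/def2-SVP in the gas phase of 20.3 kcal/mol above the minimum at the reactant end of the path, with 1.33 Å for H6-C7 (bond order 0.43), 1.33 Å for H6-C6 (0.47).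

Where does the transition state lie? On this path, 54% of the stretch of the path in which the bonds change lies before the transition state. And what do the bond orders of H6-C6 and H6-C7 say about that position? The two forming and breaking bonds have made 52% of their change in bond order at the transition state, on average: by that measure (under 40% early, over 60% late) it is central; where it lies on the way, in per cent of the stretch, is another measure.

How high does H6 have to climb to get there? The calculation gives a 20.5 kcal/mol barrier in electronic energy above the minimum at the reactant end of the path at B3LYP-D3(BJ)/def2-SVP in the gas phase. Right beside it stands a 21.5 kcal/mol barrier in electronic energy above the minimum at the reactant end of the path at ωB97M-V/def2-TZVP//B3LYP-D3(BJ)/def2-SVP in the gas phase.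

Then we look at H6-C7 and H6-C6 once more, with H6 now on the side of C7: the point at 94% of the stretch of the path in which the bonds change has an electronic energy at B3LYP-D3(BJ)/def2-SVP in the gas phase of 2.0 kcal/mol below the minimum at the reactant end of the path, with 1.14 Å for H6-C7 (bond order 0.87), 1.75 Å for H6-C6 (0.06). The path goes on beyond the point at 94% of that stretch: the energy there is still 40.3 kcal/mol above the minimum at the product end of the path. The step has a -42.3 kcal/mol reaction energy in electronic energy between the minima at the two ends of the path at B3LYP-D3(BJ)/def2-SVP in the gas phase.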